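Which bonds have to break and which have to gain order in `C[Si](C)(C)C/C=[C:7]1\[CH2:8][C:1](=O)[O:4]1>>C[Si](C)(C)CC=[C:7]=[CH2:8].O=[C:1]=[O:4]`, and what barrier does this step carry? As drawn, from left to right, this step is a loss of carbon dioxide from a 4-alkylidene beta-lactone to an allene.

Two bonds have to be broken: C8-C1 breaks and O4-C7 breaks. Between atoms that stand apart in the reactant, no new bond forms. C8-C7 rises to a double bond, and C1-O4 rises to a double bond.

The one ring of the reactant `C[Si](C)(C)C/C=[C:7]1\[CH2:8][C:1](=O)[O:4]1` has four members and runs from C7 through C8, C1 and O4 back to C7. The two bonds that break share no atom, and each of the four ring atoms stands in one of them. C1 is the carbonyl carbon of the lactone: it bears a carbonyl oxygen outside the ring and is bonded to C8 and to the ring oxygen O4. O4 links C1 to C7. C8 is a methylene carbon with two hydrogens, set between C1 and C7. C7 bears no hydrogen; outside the ring it has a double bond to an unlabelled carbon. That carbon bears one hydrogen and a methylene group, and this methylene group carries a silicon atom with three methyl groups. The side chain takes no part in the bond changes as drawn.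

The ring is gone in the products. In the allene `[CH2:8]=[C:7]=CC[Si](C)(C)C`, C7 now bears two double bonds, one to the side-chain carbon and one to C8, and C8 is a methylene end. The other product, `O=[C:1]=[O:4]`, is carbon dioxide, in which C1 bears two double bonds to oxygen, one of them to O4.

Barriers from the reactant at its lowest located minimum, in electronic energy, in the gas phase, on geometries optimised at B3LYP-D3(BJ)/def2-SVP. This step's barrier reads 46.5 kcal/mol at B3LYP-D3(BJ)/def2-SVP and 49.7 kcal/mol at ωB97M-V/def2-TZVP, a move by +3.2 kcal/mol. For that change the class's median is +3.8 kcal/mol over 39 steps computed alike; eight of ten lie between +3.2 kcal/mol and +4.4 kcal/mol; this step lies at the lower edge of that span. What to allow for on a next step of this class computed alike: 0.6 kcal/mol around the barrier at B3LYP-D3(BJ)/def2-SVP with the class's median added, as in eight of ten or more of these steps. For this step too the sum came within the allowance: 50.3 kcal/mol, 0.6 kcal/mol from its barrier at ωB97M-V/def2-TZVP; without the median added the miss is 3.2 kcal/mol; this step is itself among the 39 steps counted.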